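The bonds at stake in `C/[N:5]=[N+:4](\C)[N-:2]C(=O)C(F)(F)F.C[C:6](CC#N)=[CH2:9]>>C[N:5]1[N:4](C)[N:2](C(=O)C(F)(F)F)[CH2:9][C@@:6]1(C)CC#N` are four: N5-C6 forms, N2-C9 forms, N5-N4 drops to a single bond and C6-C9 drops to a single bond.

What does the nitrogen component bring? In `C/[N:5]=[N+:4](\C)[N-:2]C(=O)C(F)(F)F` three nitrogens stand in a row, with N5 and N2 at the ends and N4 in the middle. N5 carries a methyl group and is double-bonded to N4. N4 carries the second methyl group and the formal positive charge. N2 carries the formal negative charge and the trifluoroacetyl group, joined through its carbonyl carbon.

What does the alkene bring? In `[CH2:9]=[C:6](C)CC#N` the double bond runs between C6 and C9. C9 is a bare methylene end. C6 bears a methyl group and a cyanomethyl group.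

Which end of the chain goes to which carbon? As drawn, N5 joins C6 and N2 joins C9, so each end of the chain takes one carbon of the double bond and a ring closes.

What does the product look like? In `C[N:4]1[N:2](C(=O)C(F)(F)F)[CH2:9][C@@:6](C)(CC#N)[N:5]1C` the ring has five atoms, running N5, N4, N2, C9, C6 and back to N5. The drawn product bears no formal charges. C6 now holds four different substituents: N5, C9, the methyl group and the cyanomethyl group. It is drawn with one configuration.

What stays untouched? The methyl groups on N5 and N4 stay where they are, the trifluoroacetyl group stays on N2, and the cyano group comes through the step as it went in.

How high is the pass between these structures? The step runs through a transition state of endo shape.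

Each number in a solvent rests on single points at the gas-phase geometries, in electronic energy at B3LYP-D3(BJ)/def2-SVP, and is set against the gas phase; the barrier is counted from the complex of the two partners; up to 0.5 kcal/mol counts as about the same.

The calculation gives this step a barrier of 16.3 kcal/mol in the gas phase.

In acetonitrile the conductor-like model raises the barrier by 2.2 kcal/mol and SMD raises it by 2.3 kcal/mol.

In toluene the conductor-like model raises the barrier by 1.3 kcal/mol and SMD raises it by 1.0 kcal/mol.

Of the two solvents in the conductor-like model, acetonitrile gives the higher barrier, by 0.9 kcal/mol.

Charges are IAO charges.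

The labelled atoms are N5, N4 and N2 of the nitrogen chain and C6 and C9 of the alkene, and at them N5-C6 and N2-C9 form and N5-N4 and C6-C9 each drop to a single bond.

Signs aside, the labelled atoms bear 0.32 e less charge at the transition state than at the reactant end of the path.

In every 100 steps computed alike whose labelled atoms bear over 0.10 e less charge, signs aside, at the transition state, acetonitrile in the conductor-like model lowers the barrier in 31, raises it in 34 and leaves it about the same in 35: this step belongs to the 34 with the higher barrier; in SMD acetonitrile raises this step's barrier.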